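`[CH2:7]1[CH2:3][N:6]([CH2:5][CH2:1][N:4]1/C(C)=N/C(=N/c1ccccc1)N1CCOCC1)[CH3:2]`

The methyl group on N6, the chain on N4, the morpholine ring and the phenyl ring keep their places on both sides of this step. The molecule is `[CH2:7]1[CH2:3][N:6]([CH2:5][CH2:1][N:4]1/C(C)=N/C(=N/c1ccccc1)N1CCOCC1)[CH3:2]`. No bond forms or breaks: this is a piperazine ring leaving its chair. The moving part is the ring itself, read along the path C7-C3-N6-C5-C1-N4, with the bond N4-C7 completing the loop. A neural network potential named OrbMol v2 yielded geometries and energies. N4 and N6 face each other across the ring, and the carbons C1, C5, C3 and C7 each carry a pair of hydrogens. The carbon attached to N4 bears a methyl group and a double bond to a nitrogen, and that nitrogen leads to a further carbon holding the morpholine ring and an imine nitrogen with the phenyl ring. C2 on N6 is equatorial in the starting chair. The ring sets out as a chair and finishes as a twist-boat.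

The forecaster began from the relaxed, fully staggered chair and reasoned that reaching the twist form required eclipsing across some ring bonds, at about the cost found in a saturated ring of that size. That cost seemed somewhat cheaper here, with fewer hydrogens on the carbon-nitrogen bonds and ring nitrogens to eclipse, and with N6 free to adjust its pyramid along the way. N4 weighed most in this thinking: tied into the neighbouring carbon-nitrogen double bond, it was judged already flattened, with its ring torsions softened and part of the flat ring section needed at the transition state already present. The substituent on N4 was thought to crowd C1 and C7 in the chair, and the twist form was credited with relieving a little of that crowding. The morpholine and phenyl groups were given little part beyond faint dispersion contacts, which the compact chair was thought to favour. The methyl C2 was assigned a roughly pseudo-equatorial place and a small penalty from flagpole-like contacts. The forecaster finished with a moderate barrier and a shallow well for the twist-boat.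

Energies are gas-phase electronic energy, counted from the starting minimum. The ring passes over a saddle point 7.5 kcal/mol above the start. A single starting conformer underlies the barrier. The second minimum sits 5.9 kcal/mol above the first. The ring then needs 1.6 kcal/mol for the reverse step. The step ends before the opposite chair, which was not computed. The angle sum at N6 moves from about 330° through 332° at the saddle to about 335°. The total pucker of the ring is 0.56 Å in the chair, 0.63 Å in the transition state and 0.75 Å in the twist-boat. The potential was trained to match ωB97M-V with def2-TZVPD. On the barrier the forecaster offered 9.5 kcal/mol, which is 2.0 kcal/mol too high. The guess for the end minus the start, 5.0 kcal/mol, was 0.9 kcal/mol too low.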